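The forecaster thought first of a four-centre exchange on seeing `C=[CH:9]C` and `C[C:6](=O)[O:7]O` side by side. The drawn structures say what has to change. In the reactants C9 of the alkene carries H9, and the carbonyl carbon C6 of the peroxyacid is bonded to O7, which in turn bears the hydroxyl oxygen. In the products, `C=[C:9](C)[C:6](C)=O` and `O[OH:7]`, the acetyl group stands on C9 and the former H9 stands on O7. Two bonds form, C6-C9 and O7-H9, and two break, C9-H9 and C6-O7. The whole change, with its labels, is `C=[CH:9]C.C[C:6](=O)[O:7]O>>C=[C:9](C)[C:6](C)=O.O[OH:7]`. At the transition state the reacting atoms C9, H9, O7 and C6 make up a ring of four atoms.

On the height of the barrier the forecaster reasoned that nothing in either molecule activates the vinylic bond to hydrogen, and that a four-membered arrangement should be costly. It expected two features to ease the climb. The alkene pi system could attack the electrophilic carbon C6, in the forecaster's view. The hydroperoxy group was thought to be a moderately good leaving group that could pick up H9 as it departs. The forecaster concluded that the barrier should be high, though somewhat eased against a purely saturated exchange of sigma bonds.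

On the geometry the forecaster argued that an acylium-like C6 would have to release O7 substantially before that oxygen could reach H9. It therefore expected C6-O7 to be strongly stretched at the transition state. For the hydrogen the forecaster assumed the sharing between donor and acceptor that it thought usual in four-centre states. It reasoned that O7 would become basic as it departs, so that H9 should be partly transferred. The forecaster judged that heavy cleavage of C6-O7 and a shared hydrogen, in a step it expected to change the energy little, should give a central transition state.

The RGD1 data set gives the saddle point and the energies: electronic energies at B3LYP-D3/TZVP in the gas phase, each side as the set optimised it, each molecule on its own. Ours, on the set's geometries, are the bond orders (Wiberg, IAO basis) and the IAO charges, at B3LYP-D3(BJ)/def2-SVP. The set assigned the saddle point to this reaction with a trained classifier, and it reports no path followed from it at a DFT level.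

The geometry of the four-membered ring comes before the energies. For the acyl carbon-oxygen bond the optimised saddle point has C6-O7 at 1.99 Å at the transition state. On that distance, the forecast of 1.95 Å for C6-O7 came out 0.04 Å too short, which counts as a hit. The bond-order analysis assigns it a bond order of 0.34 for C6-O7. The hydrogen sits between its two partners, with C9-H9 at 1.28 Å and O7-H9 at 1.35 Å. The forecast of 1.30 Å for O7-H9 came out 0.05 Å too short, which counts as a hit. The fourth side of the ring is the new carbon-carbon contact, for which the structure shows C6-C9 at 2.00 Å.

The next question is how far each of the four bonds has come at the saddle point, counted as a share of its own change in bond order between reactant and product. For the two breaking bonds, C6-O7 stands at 67% of its change in bond order, and C9-H9 stands at 48% of its change in bond order. For the two forming bonds, C6-C9 stands at 41% of its change in bond order, and O7-H9 stands at 35% of its change in bond order. Two pairwise statements can be made about this one picture: C6-O7 is further along than C6-C9 at the transition state, and at the transition state, C6-O7 is further along than O7-H9. Over the whole ring, the four forming and breaking bonds have made 48% of their change in bond order on average at the transition state. As to where the saddle point lies between the two sides, the blind forecast that the transition state would be central holds: the saddle point is central.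

The energies remain. Between the two sides the data set's energies yield a reaction energy that comes to 10.8 kcal/mol. For the back reaction there is a 56.4 kcal/mol reverse barrier above the separate products. In the forward direction the saddle point corresponds to a barrier of 67.2 kcal/mol above the separate reactants. Against this figure, the blind forecast of 65.0 kcal/mol for the barrier came out 2.2 kcal/mol too low. A second calculation, at the more reliable ωB97M-V/def2-TZVP//B3LYP-D3(BJ)/def2-SVP and with each molecule at its lowest located minimum, gives this step a forward barrier of 74.4 kcal/mol.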